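Note for later, on what "the barrier" means for this one. Bonds to make and break in `COC(OC)[C:1]1=[CH:4][C@@H:8]([B:5]2OCCO2)[CH:7]=[CH:6]1>>COC(OC)[C:1]1=[CH:6][C@H:7]([B:5]2OCCO2)[CH:8]=[CH:4]1`: B5-C7 forms and B5-C8 breaks. The boron leaves C8 and ends up on C7, its neighbour in the ring. In the drawing, C8-C4 rises to a double bond and C6-C1 rises to a double bond, while C7-C6 drops to a single bond and C1-C4 drops to a single bond. The carbon ring as drawn has five atoms. C1 carries the dimethoxymethyl group in both drawings, and the boron keeps its own ring with two oxygens.

As drawn, from left to right, this step is a [1,5]-sigmatropic shift of a boryl group around a cyclopentadiene ring.

The two sides of this step are mirror images of one molecule, which a drawing without stereo marks does not show: the step is degenerate.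

So what is open? How high is the saddle point between the two ends? How far does that number shift from one kind of energy to the next? And from where does the count start?

For these notes, unless the sentence names something else, read every energy as electronic energy at ωB97M-V/def2-TZVP on geometries from B3LYP-D3(BJ)/def2-SVP in the gas phase and every barrier as measured from the reactant at its lowest located minimum. The starting value is the bare one: the calculation gives a 13.5 kcal/mol barrier in electronic energy above the reactant at its lowest located minimum at ωB97M-V/def2-TZVP//B3LYP-D3(BJ)/def2-SVP in the gas phase.

Now I go through the kinds of energy one at a time. Zero-point energy comes in next, with a 12.9 kcal/mol barrier in electronic energy with zero-point energy above the reactant at its lowest located minimum at ωB97M-V/def2-TZVP//B3LYP-D3(BJ)/def2-SVP in the gas phase. As a shift, the barrier, counted from the reactant at its lowest located minimum, moves by 0.6 kcal/mol when electronic energy with zero-point energy takes the place of electronic energy at B3LYP-D3(BJ)/def2-SVP in the gas phase: the two values count as about the same. Enthalpy is the next kind along, with a 12.4 kcal/mol barrier in enthalpy above the reactant at its lowest located minimum at ωB97M-V/def2-TZVP//B3LYP-D3(BJ)/def2-SVP in the gas phase. As a shift, the barrier, counted from the reactant at its lowest located minimum, falls by 1.1 kcal/mol when enthalpy takes the place of electronic energy at B3LYP-D3(BJ)/def2-SVP in the gas phase.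

The free energy of activation is the free-energy difference between the saddle point and the reactant, the quantity that enters the rate of the step. The plain harmonic version comes to a 14.6 kcal/mol barrier in free energy (harmonic, 1 atm) above the reactant at its lowest located minimum at ωB97M-V/def2-TZVP//B3LYP-D3(BJ)/def2-SVP in the gas phase. Swapping in the low-mode treatment brings a 13.7 kcal/mol barrier in free energy (low modes after Grimme, 1 atm) above the reactant at its lowest located minimum at ωB97M-V/def2-TZVP//B3LYP-D3(BJ)/def2-SVP in the gas phase. The barrier, counted from the reactant at its lowest located minimum, moves by 0.2 kcal/mol when free energy (low modes after Grimme, 1 atm) takes the place of electronic energy at B3LYP-D3(BJ)/def2-SVP in the gas phase: the two values count as about the same.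

Then the standard state, the last thing to vary on the free-energy side. The harmonic version there stands at a 14.6 kcal/mol barrier in free energy (harmonic, 1 M) above the reactant at its lowest located minimum at ωB97M-V/def2-TZVP//B3LYP-D3(BJ)/def2-SVP in the gas phase. The low-mode version there stands at a 13.7 kcal/mol barrier in free energy (low modes after Grimme, 1 M) above the reactant at its lowest located minimum at ωB97M-V/def2-TZVP//B3LYP-D3(BJ)/def2-SVP in the gas phase. The barrier, counted from the reactant at its lowest located minimum, moves by 0.2 kcal/mol when free energy (low modes after Grimme, 1 M) takes the place of electronic energy at B3LYP-D3(BJ)/def2-SVP in the gas phase: the two values count as about the same.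

From where is the barrier counted? One molecule stands on each side of the arrow. Another starting point is the end of the path itself, which carries a 13.5 kcal/mol barrier in electronic energy above the minimum at the reactant end of the path at ωB97M-V/def2-TZVP//B3LYP-D3(BJ)/def2-SVP in the gas phase.

Last, where the step leads. The path closes with a reaction energy of 0.6 kcal/mol in electronic energy between the minima at the two ends of the path at B3LYP-D3(BJ)/def2-SVP in the gas phase. The step carries a reaction energy of 0.9 kcal/mol in electronic energy between the minima at the two ends of the path at ωB97M-V/def2-TZVP//B3LYP-D3(BJ)/def2-SVP in the gas phase.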